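Let us put the bonds on the board with the whole step beside them: `C[C@@H:2]1[C:1](c2ccoc2)=[CH:4][CH2:7][S:9]1(=O)=O>>C/[CH:2]=[C:1](/c1ccoc1)[CH:4]=[CH2:7].O=[S:9]=O`. Two bonds have to break, C2-S9 and C7-S9, and both of them end at the sulfur. Nothing new forms between atoms that were apart. The carbon skeleton reorganises instead: C2-C1 rises to a double bond, C4-C7 rises to a double bond, and C1-C4 drops to a single bond. We are starting from a five-membered ring of C2, C1, C4, C7 and S9, with a methyl group on C2 and a furan ring on C1. S9 leaves with its two oxygens. The step drawn here, read from left to right, is a cheletropic loss of sulfur dioxide from a 3-sulfolene to a diene.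

We have one set of structures: the saddle point and the minima on both sides were optimised at B3LYP-D3(BJ)/def2-SVP, and every other level here is a single point on those structures. So what do we want to ask? How high is the saddle point at the level that produced it, and what number does each other level give for it? One convention comes in front of any number: what follows is electronic energy at B3LYP-D3(BJ)/def2-SVP in the gas phase wherever nothing else is named, with each barrier counted from the reactant at its lowest located minimum.

For the level of the structures, the calculation gives a 23.5 kcal/mol barrier in electronic energy above the reactant at its lowest located minimum at B3LYP-D3(BJ)/def2-SVP in the gas phase. Changing the basis set alone, we get a 28.4 kcal/mol barrier in electronic energy above the reactant at its lowest located minimum at B3LYP-D3(BJ)/def2-TZVP//B3LYP-D3(BJ)/def2-SVP in the gas phase. Now we keep the basis set of the geometry and change the functional, which gives a 31.2 kcal/mol barrier in electronic energy above the reactant at its lowest located minimum at PBE0-D3(BJ)/def2-SVP//B3LYP-D3(BJ)/def2-SVP in the gas phase. A third functional on that basis set gives a 33.2 kcal/mol barrier in electronic energy above the reactant at its lowest located minimum at ωB97X-D/def2-SVP//B3LYP-D3(BJ)/def2-SVP in the gas phase. The last single point changes functional and basis set in one go, and there we find a 38.5 kcal/mol barrier in electronic energy above the reactant at its lowest located minimum at ωB97M-V/def2-TZVP//B3LYP-D3(BJ)/def2-SVP in the gas phase.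

Now the far side of the step: what lies between the reactant and the parted products, the diene `C=C/C(=C\C)c1ccoc1` and sulfur dioxide `O=S=O`? We begin again with the level of the structures, at a reaction energy of 12.8 kcal/mol in electronic energy between the separate, relaxed molecules of the two sides at B3LYP-D3(BJ)/def2-SVP in the gas phase. The change of basis set gives a reaction energy of 16.5 kcal/mol in electronic energy between the separate, relaxed molecules of the two sides at B3LYP-D3(BJ)/def2-TZVP//B3LYP-D3(BJ)/def2-SVP in the gas phase. The second functional gives a reaction energy of 23.8 kcal/mol in electronic energy between the separate, relaxed molecules of the two sides at PBE0-D3(BJ)/def2-SVP//B3LYP-D3(BJ)/def2-SVP in the gas phase, and the third gives a reaction energy of 16.4 kcal/mol in electronic energy between the separate, relaxed molecules of the two sides at ωB97X-D/def2-SVP//B3LYP-D3(BJ)/def2-SVP in the gas phase. The last single point gives a reaction energy of 20.6 kcal/mol in electronic energy between the separate, relaxed molecules of the two sides at ωB97M-V/def2-TZVP//B3LYP-D3(BJ)/def2-SVP in the gas phase.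

Back to the saddle point, and we write each shift next to the level of the structures, in the same order. For the basis set, going from B3LYP-D3(BJ)/def2-SVP to B3LYP-D3(BJ)/def2-TZVP//B3LYP-D3(BJ)/def2-SVP, in electronic energy in the gas phase, raises the barrier, counted from the reactant at its lowest located minimum, by 4.9 kcal/mol. For the second functional, going from B3LYP-D3(BJ)/def2-SVP to PBE0-D3(BJ)/def2-SVP//B3LYP-D3(BJ)/def2-SVP, in electronic energy in the gas phase, raises the barrier, counted from the reactant at its lowest located minimum, by 7.7 kcal/mol. For the third, going from B3LYP-D3(BJ)/def2-SVP to ωB97X-D/def2-SVP//B3LYP-D3(BJ)/def2-SVP, in electronic energy in the gas phase, raises the barrier, counted from the reactant at its lowest located minimum, by 9.7 kcal/mol. And for the last single point, going from B3LYP-D3(BJ)/def2-SVP to ωB97M-V/def2-TZVP//B3LYP-D3(BJ)/def2-SVP, in electronic energy in the gas phase, raises the barrier, counted from the reactant at its lowest located minimum, by 14.9 kcal/mol.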